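We start at the reactant end, with both molecules intact and nothing yet happening between them. On the left of the board is the diazo ketone `CC(=O)[CH:6]=[N+:9]=[N-:8]`. C6 carries a hydrogen and the acetyl group, N9 sits in the middle with the formal positive charge, and N8 is the terminal nitrogen with the formal negative charge. On the right is the alkene `C[C:2](C1CC1)=[CH2:1]`. C1 is its methylene end, and C2 bears a methyl group and a cyclopropyl ring.

Now we draw the product underneath, `CC(=O)[C@H:6]1[N:9]=[N:8][C@@:2](C)(C2CC2)[CH2:1]1`. Two new bonds appear in it. C6-C1 forms, joining the diazo carbon to the methylene end. N8-C2 forms, joining the terminal nitrogen to the substituted carbon. Inside the partners, C6-N9 drops to a single bond and C1-C2 drops to a single bond as well. Going round the drawn product we pass C6, N9, N8, C2 and C1, so the new ring has five members, and the cyclopropyl ring stays untouched on C2.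

What do we want to know as we walk along the path? Where does the transition state lie within the stretch in which the bonds change? How high is the top? How far has each of the two new bonds come there? And do the bond changes come in one go or in separate phases?

Two conventions go on the corner of the board. For anything about how far a bond has come, the bond orders are of Wiberg's kind, in the IAO basis. For the energies, unless something else is named, an energy here is an electronic energy at B3LYP-D3(BJ)/def2-SVP in the gas phase, and a barrier is counted from the complex of the two partners.

Let us go straight to the top of the profile and look at the two gaps that have to close, one at each end of the three-atom unit. In the calculation, 37% into the stretch of the path in which the bonds change, the electronic energy at B3LYP-D3(BJ)/def2-SVP in the gas phase stands at 20.8 kcal/mol above the complex of the two partners; C6-C1 is 2.21 Å long (bond order 0.37), N8-C2 is 2.22 Å long (0.31). The reacting atoms form a ring of five atoms there, and the acetyl carbonyl group is s-trans to the C6-N9 bond. Comparing the two new bonds at this place, C6-C1 and N8-C2 are about equally far along at the transition state. On the matter of position, judged by how far the bond changes have come, the transition state is early.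

Next we move on toward the product side and look again at the same two distances and their bond orders. Here 76% into the stretch of the path in which the bonds change, the electronic energy at B3LYP-D3(BJ)/def2-SVP in the gas phase stands at 0.3 kcal/mol above the complex of the two partners; C6-C1 is 1.74 Å long (bond order 0.87), N8-C2 is 1.88 Å long (0.72). As for phases, along the path the bonds change in one stage.

That leaves the height itself to write down. The path we have just walked has a barrier of 20.8 kcal/mol in electronic energy above the complex of the two partners at B3LYP-D3(BJ)/def2-SVP in the gas phase. Beside it, on the same geometries, the single-point calculation yields a barrier of 23.7 kcal/mol in electronic energy above the complex of the two partners at ωB97M-V/def2-TZVP//B3LYP-D3(BJ)/def2-SVP in the gas phase.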